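`[RhH2+:3]<-1<-2(<-[P:4](c3ccccc3)(c3ccccc3)CC[P:6]1(c1ccccc1)c1ccccc1)(<-[OH:1]C)<-[CH2:7]=[CH:2]2c1c(ccnc1C(=[O:8])N)[C@H]1[C@@H]([C@H](O)[C@@H](CO)O1)O>>[RhH+:3]<-1(<-[OH:1]C)([C@@H:2]([CH3:7])c2c(C(=[O:8])N)nccc2[C@@H]2O[C@H](CO)[C@@H](O)[C@H]2O)<-[P:4](c2ccccc2)(CC[P:6]1(c1ccccc1)c1ccccc1)c1ccccc1`

Start at the far end, at the sugar ring, with its ring oxygen, its hydroxyl groups and its hydroxymethyl arm. It hangs on a pyridine ring, and the neighbouring ring carbon carries the vinyl group, C2 bonded to C7. On the other side of that carbon sits a primary amide, with its oxygen O8. From C2 and C7 the walk reaches the metal, Rh3. An arrow in the drawing shows a ligand atom that lends electrons to the metal, and arrows from neighbouring carbons stand for one side-on hold. The ligands of Rh3 at the start include bis(diphenylphosphino)ethane and methanol. The hydroxyl hydrogen of that methanol is H1, and H3 is the hydride that moves. The complex holds a single positive charge overall, and the counterion was left out. The change drawn is an insertion of an alkene into one rhodium-hydrogen bond of a cationic dihydride. At the start the alkene is already lined up with the bond from Rh3 to H3. OrbMol v2 (a neural network potential) provided both geometries and energies.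

The blind forecast saw the kind of step, the drawing and a short note on the start, and no number. It took the metal for electron-poor and its hydride for labile, judged that little reorganisation was needed, and concluded that the transfer looked easy. Moving H3 to the terminal carbon C7 left the metal on the benzylic carbon C2, an attachment the forecaster thought electronically favoured by the electron-poor pyridine ring but sterically poor, with amide and sugar on both sides of the vinyl group and the ring crowding the phenyl groups on phosphorus. That crowding, it reasoned, added a little to the barrier and ate into the driving force, and it pictured a saddle point coming fairly early, with metal, hydrogen and both alkene carbons taking part. It weighed a strong carbon-hydrogen bond and a metal-carbon sigma bond against the lost metal-hydrogen and pi bonds and against a metal left unsaturated, and it supposed that an agostic contact, or a touch from O8 or the ring, won part of that loss back. Its call was a moderately downhill step over a low barrier, with Rh3-H3 clearly stretched at the transition state.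

Now the calculation. One arrangement of the ligands was computed. C7-H3 forms, and Rh3-H3 and Rh3-C7 pass into an agostic contact. At the outset Rh3-H3 is 1.57 Å, at the top 1.61 Å, at the finish 1.84 Å, and for Rh3-H3 in the transition state the forecast was 1.70 Å, 0.09 Å too long. At the top Rh3-C7 reads 2.26 Å; it is 2.28 Å at the outset and 2.33 Å at the finish. At the top C2-C7 reads 1.42 Å; it is 1.39 Å at the outset and 1.49 Å at the finish. Rh3-C2 is 2.20 Å at the top and 2.11 Å at the finish. Rh3-P4 is 2.25 Å at the outset, 2.29 Å at the top and 2.34 Å at the finish, and Rh3-P6 is 2.39 Å at the outset, 2.36 Å at the top and 2.26 Å at the finish. At the finish C7-H3 is 1.19 Å. No length is given for C7-H3 at the saddle point, where the method is less sure. The drawing omits it, but at the end H3 and C7 are still held by Rh3, an agostic contact. H1···O8 keeps the value 1.6 Å from start to end.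

OrbMol v2 was fitted to ωB97M-V/def2-TZVPD; a small network trained at this level on similar steps corrected the electronic energies. Now for the energies. Values are gas-phase electronic energy, counted from the starting form. This step has a 1.7 kcal/mol barrier. The barrier rests on a single initial conformer. For the barrier the guess stood at 7.0 kcal/mol, 5.3 kcal/mol too high. Counted from the start, the final form is 4.0 kcal/mol lower. The finish then faces a return barrier of 5.7 kcal/mol. The guess for end minus start, -8.0 kcal/mol, turned out 4.0 kcal/mol too low. One barrier of the step, forward or back, is near the error of the method. The electronic energies hold no zero-point energy, and a hydrogen moves in this step.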